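Exam question: follow the step `CO[C:1](=[CH2:2])[N-:9][N+:8]#[C:7]c1ccc(C)cc1>>CO[C:1]1=[N:9][N:8]=[C:7](c2ccc(C)cc2)[CH2:2]1` along its path from the reactant end to the product end, and state how high its barrier is.

The bond to be made is C7-C2, and no bond has to break outright. C2 is the methylene end of the reactant, joined by a double bond to C1, and C1 also carries the methoxy group and N9. C7 carries the tolyl group, a benzene ring with a methyl group para to C7, and it is joined to N8 by a triple bond. The open chain runs C2, C1, N9, N8, C7, with the formal negative charge on N9 and the formal positive charge on N8. The new bond joins the two ends of that chain.

In the drawing, C1-C2 drops to a single bond, N9-C1 rises to a double bond, and C7-N8 goes from triple to double. The two nitrogens are joined by a single bond on both sides of the arrow. C7 keeps the tolyl group, and C1 keeps the methoxy group. The drawn product carries no formal charges and has a five-membered ring of three carbons and two nitrogens, and the third ring carbon is a methylene group.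

As drawn, from left to right, this step is a 1,5-electrocyclisation of an N-vinyl nitrile imine.

Unless something else is named, an energy here is an electronic energy at B3LYP-D3(BJ)/def2-SVP in the gas phase and a barrier is counted from the minimum at the reactant end of the path. The bond orders are of Wiberg's kind, in the IAO basis and the charges are IAO charges.

The bond to look at is C7-C2: the point at 25% of the stretch of the path in which the bonds change has an electronic energy at B3LYP-D3(BJ)/def2-SVP in the gas phase of 13.0 kcal/mol above the minimum at the reactant end of the path, with 2.53 Å for C7-C2 (bond order 0.25).

Where does the transition state lie? The transition state comes at 29% of the stretch of the path in which the bonds change.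

How high is the barrier of the step? The calculation gives a barrier of 13.1 kcal/mol above the minimum at the reactant end of the path, in electronic energy at B3LYP-D3(BJ)/def2-SVP in the gas phase. The same climb comes out as a barrier of 10.6 kcal/mol above the minimum at the reactant end of the path, in electronic energy at ωB97M-V/def2-TZVP//B3LYP-D3(BJ)/def2-SVP in the gas phase.

How far has the bond change come at the transition state? Judged by how far the bond change has come at the transition state, 24% (under 40% early, over 60% late), the transition state is early; the per cent of the stretch says where it lies on the way, which is another measure. Along the path the bonds change in one stage.

Where on the stretch does C7-C2 reach its halfway mark? C7-C2 is half changed at 49% of the stretch of the path in which the bonds change.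

At C7 and C2, the point at 100% of the stretch of the path in which the bonds change has an electronic energy at B3LYP-D3(BJ)/def2-SVP in the gas phase of 28.4 kcal/mol below the minimum at the reactant end of the path, with 1.65 Å for C7-C2 (bond order 0.96).

The path goes on beyond the point at 100% of that stretch: the energy there is still 17.1 kcal/mol above the minimum at the product end of the path. The calculation finds a reaction energy of -45.5 kcal/mol between the minima at the two ends of the path, in electronic energy at B3LYP-D3(BJ)/def2-SVP in the gas phase. With the geometries unchanged, a better level, ωB97M-V/def2-TZVP, gives this step a reaction energy of -56.4 kcal/mol.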